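Which bonds have to be made and broken between the labelled atoms of this step? Read the drawing: `C/[CH:4]=[CH:6]/[CH-:7][N+:5]#[C:1]c1ccc([N+](=O)[O-])cc1>>C[C@@H:4]1[CH:6]=[CH:7][N:5]=[C:1]1c1ccc([N+](=O)[O-])cc1`. The step drawn here, read from left to right, is a 1,5-electrocyclisation of a C-vinyl nitrile ylide.

One bond has to be made, C1-C4, and none has to be broken outright. What else has to change? C1-N5 drops from a triple to a double bond, C6-C4 drops to a single bond, and C7-C6 rises to a double bond.

What is the reactant? It is an open chain. Start at C4, which bears a methyl group and a hydrogen and is double-bonded to C6, which bears a hydrogen. C6 is joined to C7, which carries a hydrogen and the formal negative charge. C7 is bonded to N5, which carries the formal positive charge and is triply bonded to C1. And what stands at C1? A phenyl ring with a nitro group para to C1. The methyl group on C4 and C7 on C6 are drawn trans across the double bond.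

What is new in the product? A five-membered ring of C1, C4, C6, C7 and N5, and the formal charges on C7 and N5 are gone. C4 is now a saturated stereocentre, drawn with one configuration, and bears the methyl group, a hydrogen and the new bond to C1. C1 now bears that new bond, the double bond to N5 and the nitrophenyl ring.

Counted from the reactant at its lowest located minimum: electronic energies, gas phase, geometries from B3LYP-D3(BJ)/def2-SVP throughout. -4.0 kcal/mol: by so much this step's barrier moves from B3LYP-D3(BJ)/def2-SVP, 12.5 kcal/mol, to ωB97M-V/def2-TZVP, 8.5 kcal/mol. Eight of ten of the 145 steps of its class computed alike show a move between -3.6 kcal/mol and -2.0 kcal/mol, with a median of -2.7 kcal/mol: this step lies under the lower end of that span. Take what B3LYP-D3(BJ)/def2-SVP gives for the barrier of a next step computed alike, add the class's median, and the result estimates the ωB97M-V/def2-TZVP barrier within an allowance of 0.9 kcal/mol: among the steps counted the allowance covered eight of ten or more. With nothing added this step's barrier at B3LYP-D3(BJ)/def2-SVP lies 4.0 kcal/mol from the one at ωB97M-V/def2-TZVP; the class's median brings it to 9.8 kcal/mol, which is 1.3 kcal/mol off: outside the allowance. The 145 steps counted include this step.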